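`Br[c:3]1[cH:8][cH:9]o[cH:2]1.O=[N+]([O-])/[CH:4]=[CH:6]/C(F)(F)F`

On seeing the two structures, the forecaster thought of a cycloaddition in which electrons would flow from the furan ring into the nitroalkene. The forecaster reasoned that the nitro group on C4 should polarize the double bond, so that C6 would be the end reached most readily. It reasoned that the trifluoromethyl group on C6 should add to that pull. The bond to C6 was therefore expected to be the short one at the saddle point, and the bond to C4 was expected to be the long one. The forecaster thought the bromine on C3 would leave this assignment unchanged. On the energy, the forecaster argued that furan should be a reluctant diene, so that the barrier would stay moderate even with such a partner. With one bond advanced and the other scarcely started, the forecaster judged that the transition state would be central.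

What has to be known before any of this can be tested? To begin with, who is who: partner A is `Br[c:3]1[cH:8][cH:9]o[cH:2]1`, which bears C2, C3, C8 and C9, and partner B is `O=[N+]([O-])/[CH:4]=[CH:6]/C(F)(F)F`, which bears C4 and C6. The drawn structures then tell what must happen. C9 and C2 are the two ring carbons next to the oxygen. C9-C4 forms and C2-C6 forms, which closes a new carbocycle bridged by the oxygen. C8-C3 rises to a double bond. C9-C8 drops to a single bond, C3-C2 drops to a single bond, and C4-C6 drops to a single bond. At the saddle point the reacting atoms make a ring of six, in the endo arrangement.

Is there one saddle point or a sequence of them? In the calculation, the path runs in one stage, and the stationary point has a single imaginary frequency of 455i cm-1.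

How long is the bond to the nitro-bearing carbon there? The optimised structure has C9-C4 at 2.33 Å at the transition state. On this distance, the forecast of 2.75 Å for C9-C4 is 0.42 Å longer than the calculated value. And the bond to the carbon that bears the trifluoromethyl group? The same geometry shows C2-C6 at 2.00 Å. The forecast of 2.15 Å for C2-C6 is 0.15 Å longer than the calculated value and counts as a hit.

A length alone does not say how much bonding is present, and a sceptic wants a second yardstick. That yardstick needs a definition: by bond order is meant the Wiberg bond order in the IAO basis, by charge the IAO charge, at B3LYP-D3(BJ)/def2-SVP. With it, C9-C4 has made 33% of its change in bond order at the transition state, while C2-C6 has made 52% of its change in bond order. For the pair as a whole, the two forming bonds have made 42% of their change in bond order on average, and the computed structure carries a synchronicity of 0.77 at the transition state. Where along the path does that put the saddle point? The blind forecast that the transition state would be central holds: the saddle point is central.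

Which way do the electrons go, and how many? The orbital energies come in here: the gap from the HOMO of partner A to the LUMO of partner B at B3LYP-D3(BJ)/def2-SVP, 3.2 eV, is smaller than the gap from the HOMO of partner B to the LUMO of partner A at B3LYP-D3(BJ)/def2-SVP, 8.5 eV. At the saddle point itself, partner A has given up 0.27 e of charge at the transition state.

What remains is the height of the climb, and a height needs a convention: barriers are counted from the separated molecules; unless something else is named they are given in electronic energy, in the gas phase, at ωB97M-V/def2-TZVP//B3LYP-D3(BJ)/def2-SVP. What does each molecule pay to reach its shape at the saddle point, and what comes back? At the level of the geometry, the 17.9 kcal/mol of electronic energy to distort partner A, the 16.1 kcal/mol of electronic energy to distort partner B and the electronic interaction energy of -27.7 kcal/mol between them add up to the barrier of 6.3 kcal/mol in electronic energy above the separated molecules at B3LYP-D3(BJ)/def2-SVP in the gas phase. The single-point energy on that geometry yields a barrier in electronic energy above the separated molecules at ωB97M-V/def2-TZVP//B3LYP-D3(BJ)/def2-SVP in the gas phase that comes to 11.0 kcal/mol. Against that number, the blind forecast of 16.0 kcal/mol for the barrier in electronic energy above the separated molecules at ωB97M-V/def2-TZVP//B3LYP-D3(BJ)/def2-SVP in the gas phase lies 5.0 kcal/mol over the calculated value.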